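`[C@H:4]1(C)[N:5]([CH2:1]CN(c2nc3cc(OC)c(cc3c(N)n2)OC)[C@@H]1C)[C:2](=[O:3])[c:6]1[cH:7]cco1`

I begin with the atoms around C2-N5. C2 holds the carbonyl oxygen O3 and a furan ring, attached through C6. N5 sits in a piperazine ring, between C1, a methylene carbon, and C4, which carries a methyl group. The next ring carbon carries another methyl group, and the far ring nitrogen leads to a quinazoline with an amino group and methoxy groups. Here is my molecule: `[C@H:4]1(C)[N:5]([CH2:1]CN(c2nc3cc(OC)c(cc3c(N)n2)OC)[C@@H]1C)[C:2](=[O:3])[c:6]1[cH:7]cco1` The moving part is C2-N5. No bond forms or breaks: this is a rotation about the bond from carbon to nitrogen in a tertiary amide. My numbers all have one origin. A neural network potential named OrbMol v2 gave both energies and geometries.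

A forecaster worked blind first, with a note on the starting form, the drawing and the kind of step, and no number. The forecaster took C2-N5 for an amide bond with partial double character and judged that the barrier mainly reflected the loss of donation from N5 into the carbonyl as the plane twisted to a right angle. The electron-rich furan on C2, the reasoning ran, competed with N5 for donation and partly made up for the lost resonance at the transition state. The methyl groups crowded the planar start, with C4 on the furan side, and twisting relieved that strain, while ready pyramidalisation at N5 helped as well. The gas phase gave the planar form no polar stabilisation, and the furan's own twist and any contact of its oxygen with ring hydrogens seemed minor. The forecaster settled on a barrier somewhat below that of a simple tertiary amide, counted from the start minimum. The axis, it judged, became essentially single at the saddle point, with N5 pyramidal.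

Now I set that forecast beside the output. O3 is my landmark. Before the turn C1 stands on the side of O3, and after the turn C4 does. The torsion O3-C2-N5-C1 passes from about 5° through 69° at the saddle point to about 160°. At the transition state the torsion O3-C2-N5-C4 comes to -66°; it is about -155° before the turn and about -5° after the turn. At the transition state C1 and C4 straddle the carbonyl plane and lean toward O3. Next I take out my ruler. C2-N5 is 1.37 Å before the turn, 1.43 Å at the saddle and 1.36 Å after the turn. For the axis at the transition state the guess stood at 1.44 Å, 0.01 Å too long. The angle sum at N5 is 357° before the turn, about 345° in the transition state and 359° after the turn. Before the turn C2-O3 is 1.22 Å, at the transition state 1.21 Å, after the turn 1.22 Å. Does anything else move? The group joined through C2-C6 turns as well. The twist about C2-C6 (zero when flat) is about 35° before the turn, about 0° at the transition state and about 40° after the turn. C2-C6 reads 1.47 Å at the saddle, against 1.49 Å before the turn and 1.49 Å after the turn.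

Where do the energies land? Barriers start from the first minimum, in gas-phase electronic energy, unless noted. The computation yields a barrier of 14.5 kcal/mol in electronic energy and 14.5 kcal/mol as the free energy of activation at 298 K and one atmosphere (Grimme's treatment of low modes). The barrier belongs to one starting conformer. For the barrier in electronic energy the guess, 14.5 kcal/mol, equals what was computed. OrbMol v2 was fitted to ωB97M-V with def2-TZVPD. I compare the two ends of the turn. End minus start comes to 0.4 kcal/mol in electronic energy, and the two count as level. In free energy at 298 K, the end minus the start is 0.2 kcal/mol. One route stays outside my count. Only one of the two paths over the top was computed.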